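Which bonds have to be made and broken in `CC(C)(C)O[C:3]1=[C:9](Cl)[CH2:6][S:5](=O)(=O)[CH2:1]1>>CC(C)(C)O[C:3]([C:9](Cl)=[CH2:6])=[CH2:1].O=[S:5]=O`? C6-S5 and C1-S5 break, and no pair of atoms that stands unbonded on the left is joined on the right.

As drawn, from left to right, this step is a cheletropic loss of sulfur dioxide from a 3-sulfolene to a diene.

What does the left side hold? The reactant `CC(C)(C)O[C:3]1=[C:9](Cl)[CH2:6][S:5](=O)(=O)[CH2:1]1` is a five-membered ring of four carbon atoms and one sulfur atom. That sulfur atom, S5, bears two oxygen atoms as a sulfone and is bonded to the methylene carbons C1 and C6. The ring's double bond joins C3 and C9.

What does the right side hold? There are two molecules. One is `[CH2:6]=[C:9](Cl)[C:3](=[CH2:1])OC(C)(C)C`, an open chain of four carbon atoms in the sequence C1, C3, C9, C6. The other is `O=[S:5]=O`, which consists of S5 and its two oxygen atoms.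

How do the bonds of that carbon chain differ between the two sides? C3-C1 rises to a double bond. C6-C9 rises to a double bond. C9-C3 drops to a single bond.

What sits at the reacting carbon atoms? C3 carries the tert-butoxy group through its oxygen atom, and C9 carries a chlorine atom. The two bonds to S5 are therefore unlike as drawn: C1 stands next to the carbon with the ether oxygen, and C6 next to the carbon with the chlorine atom. C1 and C6 each carry two hydrogen atoms, so both new double bonds end in a methylene group.

The two reaction energies told here are taken between the separate, relaxed molecules of the two sides, as the product side's energy less the reactant side's; energies, geometries and harmonic frequencies alike come from B3LYP-D3(BJ)/def2-SVP, gas phase; the class is one in which one molecule becomes two; 298.15 K, every species an ideal gas at 1 atm.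

The electronic reaction energy of this step, 7.8 kcal/mol, becomes -8.9 kcal/mol in free energy: the correction amounts to -16.7 kcal/mol.

One molecule ends as two, so vibration has turned into free motion: the entropy term alone comes to -14.0 kcal/mol; beside the entropy term stands -2.7 kcal/mol of zero-point energy and thermal enthalpy.

Taking every class together, over 8,144 computed steps in which one molecule becomes two, none larger than 24 non-hydrogen atoms, the median correction is -15.1 kcal/mol, four in five from -17.1 kcal/mol to -13.3 kcal/mol; without a class to go by, the estimate is the electronic reaction energy less 15.1 kcal/mol, give or take 2.0 kcal/mol. The margin is too narrow for some kinds of splitting, though, which take off about 18 kcal/mol.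

-16.5 kcal/mol is the median correction of 493 counted steps of this one class; four in five of them lie from -17.4 kcal/mol to -15.9 kcal/mol; the step told here stands inside that range.

To estimate the reaction energy in free energy of a further step of this class, take 16.5 kcal/mol off its electronic reaction energy and allow 0.9 kcal/mol, as far as that range reaches from the median; what the margin covers is the correction's spread, not the error of a reaction energy.

On this step the coarser rule gives -7.3 kcal/mol against -8.9 kcal/mol computed: 1.6 kcal/mol apart, inside the coarser rule's margin of 2.0 kcal/mol.

With the class known, 7.8 kcal/mol less 16.5 kcal/mol comes to -8.7 kcal/mol, which leaves 0.2 kcal/mol to the computed -8.9 kcal/mol, inside the class's margin of 0.9 kcal/mol; of the two the class's rule lands nearer. B3LYP-D3(BJ)/def2-SVP puts this step's electronic reaction energy too low: on the same geometries ωB97M-V/def2-TZVP gives +16.4 kcal/mol.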